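The question: along the path of `C1COC([N+:5]([BH3-:7])=[CH2:6])O1>>C1COC([N:5]([BH2:7])[CH3:6])O1`, which bonds change, where does the transition state lie, and how high does it stand?

On the left, in `C1COC([N+:5]([BH3-:7])=[CH2:6])O1`, B7 carries three hydrogens, H7 among them, and has N5 as its one further neighbour. N5 bears a formal positive charge and B7 a formal negative charge. N5 has three neighbours: B7, a ring carbon, and C6, a methylene end joined to N5 by a double bond. The ring carbon on N5 carries one hydrogen and is bonded to both ring oxygens. The ring has five members, two of them oxygen, and it is drawn alike on both sides. C6 and B7 carry no group beyond hydrogens and N5.

On the right, in `C1COC([N:5]([BH2:7])[CH3:6])O1`, B7 carries two hydrogens and C6 carries three, the former H7 among them. C6 is now a methyl group on N5. N5 still has the same three neighbours, B7, C6 and the ring carbon, and neither N5 nor B7 bears a formal charge. B7 and C6 are both bonded to N5 on the left, and H7 moves from one to the other. Reading the two sides against each other, H7-C6 forms, B7-H7 breaks, and C6-N5 drops to a single bond.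

As drawn, from left to right, this step is a hydride shift from boron to carbon in the Lewis adduct of a borane and an imine. The step starts from the Lewis adduct of the borane and the imine, and the B-N bond stays; the saddle point and the path are computed here for that adduct alone, in the gas phase.

The path can now be followed from its reactant end. Unless something else is named, an energy here is an electronic energy at B3LYP-D3(BJ)/def2-SVP in the gas phase and a barrier is counted from the minimum at the reactant end of the path. Bond orders are Wiberg bond orders in the IAO basis.

Where on the path does the transition state lie? The transition state comes at 12% of the stretch of the path in which the bonds change. Judged by how far the bond changes have come at the transition state, 10% on average (under 40% early, over 60% late), the transition state is early; the per cent of the stretch says where it lies on the way, which is another measure. The path runs in one stage.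

How high does the saddle point stand? This path has a barrier that comes to 27.0 kcal/mol above the minimum at the reactant end of the path, in electronic energy at B3LYP-D3(BJ)/def2-SVP in the gas phase. Beside it stands a barrier that comes to 25.1 kcal/mol above the minimum at the reactant end of the path, in electronic energy at ωB97M-V/def2-TZVP//B3LYP-D3(BJ)/def2-SVP in the gas phase.

What do H7-C6 and B7-H7 measure on the stretch beyond the saddle point, with H7 between B7 and C6? Once 52% of the stretch of the path in which the bonds change lies behind, the electronic energy at B3LYP-D3(BJ)/def2-SVP in the gas phase has come to 13.9 kcal/mol above the minimum at the reactant end of the path; H7-C6 measures 1.33 Å (bond order 0.52), B7-H7 measures 1.41 Å (0.36).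

And what do the same two bonds, H7-C6 and B7-H7, measure near the close of that stretch? Once 99% of that stretch lies behind, the energy has come to -3.4 kcal/mol; H7-C6 measures 1.12 Å (bond order 0.89), B7-H7 measures 2.04 Å (0.04).

Next, from the point at 99% of that stretch the energy has 28.5 kcal/mol yet to fall to the minimum at the product end of the path. The step as a whole has a -31.9 kcal/mol reaction energy between the minima at the two ends of the path, in electronic energy at B3LYP-D3(BJ)/def2-SVP in the gas phase.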